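Can you walk me through this step and tell me how much its barrier depends on the kind of calculation behind it?

Gladly, and we begin with the drawing: `N#Cc1ccc([C:1](=[O:9])[N-:8][N+:6]#[C:4]c2ccccc2)cc1>>N#Cc1ccc(-[c:1]2[o:9][c:4](-c3ccccc3)[n:6][n:8]2)cc1`. As drawn, from left to right, this step is a ring closure of an N-acyl nitrile imine to a 1,3,4-oxadiazole.

Look at the groups on the reacting atoms. C1 is a carbonyl carbon: it carries O9 by a double bond, N8 by a single bond, and a benzene ring with a cyano group at the position opposite C1. That ring and its cyano group stand outside the changes. Next to C1 comes N8, which bears the formal negative charge and has two neighbours, C1 and N6. N6 bears the formal positive charge and is joined to C4 by a triple bond. C4 has two neighbours, N6 and an unsubstituted phenyl group. The chain O9, C1, N8, N6, C4 thus runs through five atoms, with O9 and C4 at its two ends.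

Now the bonds. No bond breaks, and no hydrogen moves. C4-O9 is the one new bond, and it closes the chain into a five-membered ring. C1-O9 drops to a single bond, so O9 now sits in the ring between C1 and C4. N8-C1 rises to a double bond. C4-N6 drops to a double bond. The two formal charges are gone: the product is a neutral ring, with the cyano-bearing benzene ring on C1 and the phenyl group on C4.

Gas phase, electronic energies, barriers from the reactant at its lowest located minimum; the geometries come from B3LYP-D3(BJ)/def2-SVP. This step's barrier reads 8.7 kcal/mol at M06-2X/def2-TZVP and 5.4 kcal/mol at ωB97M-V/def2-TZVP, a move by -3.3 kcal/mol. That move has a median of -3.3 kcal/mol in its class (44 steps computed alike) and runs from -3.6 kcal/mol to -3.2 kcal/mol in eight of ten: this step lies inside that span. The barrier at M06-2X/def2-TZVP with the class's median added came within 0.3 kcal/mol of the barrier at ωB97M-V/def2-TZVP in eight of ten or more of these steps: allow for as much on a next step of the class. Tried on this step: 5.4 kcal/mol expected, 5.4 kcal/mol found at ωB97M-V/def2-TZVP: off by 0.0 kcal/mol, inside the allowance.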